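The bonds to make in `CC(C)C[C:2]([C:5](C)=[O:1])=[C:4]=[O:8].C[C:3]#[CH:6]>>CC(C)C[c:2]1[c:5](C)[o:1][c:3](C)[cH:6][c:4]1=[O:8]` are O1-C3 and C4-C6, and no bond is cut outright. Around them the skeleton reorganises: O1-C5 drops to a single bond, C2-C4 drops to a single bond, C5-C2 rises to a double bond, and C3-C6 drops to a double bond. C2 carries the branched alkyl chain, C5 carries a methyl group, and C4 is the carbon that holds O8. On the other partner, C3 carries a methyl group and C6 a hydrogen. The product ring has six atoms, with O1 as its one oxygen.

The step drawn here, read from left to right, is a [4+2] cycloaddition of an alpha-oxoketene with an alkyne to a 4H-pyran-4-one.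

How high is the climb to the saddle point on the way to that ring? And when one saddle point can be quoted in several ways, what happens to that height as the kind of energy changes, and as the method changes on the same geometries?

A starting convention comes before any figure. What follows is electronic energy at ωB97M-V/def2-TZVP on geometries from B3LYP-D3(BJ)/def2-SVP in the gas phase wherever nothing else is named, with each barrier counted from the separated molecules. On that footing, the saddle point of this ring closure stands at a barrier of 22.1 kcal/mol in electronic energy above the separated molecules at ωB97M-V/def2-TZVP//B3LYP-D3(BJ)/def2-SVP in the gas phase.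

Now the terms that go on top of the bare electronic energy. Zero-point energy is the vibrational energy that every molecule keeps even in its lowest state. With that term included, the calculation places the saddle point at a barrier of 22.9 kcal/mol in electronic energy with zero-point energy above the separated molecules at ωB97M-V/def2-TZVP//B3LYP-D3(BJ)/def2-SVP in the gas phase. Enthalpy comes next, with a barrier of 22.2 kcal/mol in enthalpy above the separated molecules at ωB97M-V/def2-TZVP//B3LYP-D3(BJ)/def2-SVP in the gas phase. Free energy is the following stop, and here the saddle point stands at a barrier of 35.6 kcal/mol in free energy (harmonic, 1 atm) above the separated molecules at ωB97M-V/def2-TZVP//B3LYP-D3(BJ)/def2-SVP in the gas phase. For the shift itself, going from electronic energy to free energy (harmonic, 1 atm) at B3LYP-D3(BJ)/def2-SVP in the gas phase raises the barrier, counted from the separated molecules, by 13.5 kcal/mol. The treatment of the low modes is the next thing to vary, and it gives a barrier of 35.3 kcal/mol in free energy (low modes after Grimme, 1 atm) above the separated molecules at ωB97M-V/def2-TZVP//B3LYP-D3(BJ)/def2-SVP in the gas phase. The standard state remains. Changing it gives a barrier of 33.7 kcal/mol in free energy (harmonic, 1 M) above the separated molecules at ωB97M-V/def2-TZVP//B3LYP-D3(BJ)/def2-SVP in the gas phase. Changing both the standard state and the low modes gives a barrier of 33.4 kcal/mol in free energy (low modes after Grimme, 1 M) above the separated molecules at ωB97M-V/def2-TZVP//B3LYP-D3(BJ)/def2-SVP in the gas phase.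

What about the method? Keep the structures as they are and swap only the way the energy is evaluated. Here, on the geometries optimised at B3LYP-D3(BJ)/def2-SVP, the saddle point's and those of the minima on both sides, the barrier in electronic energy above the separated molecules in the gas phase comes to 15.9 kcal/mol at B3LYP-D3(BJ)/def2-SVP, 22.1 kcal/mol at M06-2X/6-311+G(d,p), 21.9 kcal/mol at ωB97X-D/6-311+G(d,p), 23.0 kcal/mol at ωB97X-D/def2-TZVP and 22.1 kcal/mol at ωB97M-V/def2-TZVP. Each method can also be set beside the one that produced the geometries. For the first of them, going from B3LYP-D3(BJ)/def2-SVP to M06-2X/6-311+G(d,p)//B3LYP-D3(BJ)/def2-SVP, in electronic energy in the gas phase, raises the barrier, counted from the separated molecules, by 6.2 kcal/mol. For the second, going from B3LYP-D3(BJ)/def2-SVP to ωB97X-D/6-311+G(d,p)//B3LYP-D3(BJ)/def2-SVP, in electronic energy in the gas phase, raises the barrier, counted from the separated molecules, by 6.0 kcal/mol. For the third, going from B3LYP-D3(BJ)/def2-SVP to ωB97X-D/def2-TZVP//B3LYP-D3(BJ)/def2-SVP, in electronic energy in the gas phase, raises the barrier, counted from the separated molecules, by 7.1 kcal/mol.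

That leaves the far side of the saddle point, where the ring stands finished. The step shows a -56.2 kcal/mol reaction energy in electronic energy between the minima at the two ends of the path at ωB97M-V/def2-TZVP//B3LYP-D3(BJ)/def2-SVP in the gas phase. The same path has a -61.0 kcal/mol reaction energy in electronic energy between the minima at the two ends of the path at B3LYP-D3(BJ)/def2-SVP in the gas phase.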